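The pyridine ring, the thiophene ring and the whole pincer frame stay put on both sides of this step. Here is the step: `c1cncc(C[C:5](c2cccs2)=[O:3])c1.[MnH:6]<-1<-2(<-[C-]#[O+])(<-[C-]#[O+])<-[P:1](C)(CC[NH:7]1CC[P:8]2(C)C)C>>[Mn+:6]<-1<-2(<-[C-]#[O+])(<-[P:8](C)(C)CC[NH:7]2CC[P:1]1(C)C)<-[C-]#[O+].c1cncc(C[C@@H:5](c2cccs2)[O-:3])c1`

The step is the shift of a hydride from a pincer complex of manganese to a carbonyl group, as far as the ion pair. By the drawing, C5-H6 forms while Mn6-H6 breaks. On the ketone partner, C5 carries O3, the thiophene ring and a pyridylmethyl group. The ligands of Mn6 at the start include two carbon monoxide ligands and an amine pincer with two dimethylphosphino arms. On the metal partner, H6 sits on Mn6 and H7 sits on N7. At the start the two drawn molecules lie together as a single complex. OrbMol v2 (a neural network potential) produced both geometries and energies. The complex was computed as a singlet throughout.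

The forecaster was given the drawing, the kind of step, the method and a note on the starting form, but no number. The forecaster reasoned that the two phosphine arms and the amine donor made the metal electron-rich and pushed density into H6, leaving a quite nucleophilic hydride. It judged the N7-H7 group decisive, expecting it to orient the ketone through a hydrogen bond to O3 and to tighten that contact as negative charge built on oxygen. It weighed the little cost of losing the thienyl conjugation at C5 against the inductive pull of the pyridylmethyl group, and it expected low steric strain from the small dimethylphosphino arms. It reasoned that separating charge in the gas phase was costly and that the cation had an empty site, yet it expected the alkoxide to stay nearby, held by H7 and by electrostatic attraction, and it settled on a moderately uphill step. It judged the barrier only a little above the product energy, reasoning that the ion pair collapses readily once formed. It expected a somewhat late saddle point, with H6 well away from Mn6 and C5-H6 still long.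

Now for the calculation. OrbMol v2 approximates ωB97M-V/def2-TZVPD, and a small network trained at this level on similar steps corrected its electronic energies. Zero-point energy is missing from the electronic energies, and a hydrogen moves in this step. Gas-phase electronic energy is meant, measured from the first minimum. The step has to clear a barrier that comes to 7.5 kcal/mol. One arrangement and conformer of the partners was followed, and a lower one may exist. The guess for the barrier, 12.0 kcal/mol, proved 4.5 kcal/mol too high. The step ends 1.0 kcal/mol above its start. That leaves 6.5 kcal/mol for the reverse step. The guess for the end minus the start, 7.0 kcal/mol, ended up 6.0 kcal/mol too high.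

Next comes the moving hydrogen. C5-H6 is 1.66 Å at the saddle point, and Mn6-H6 is 1.71 Å in the transition structure. On C5-H6 at the saddle the forecaster gave 1.55 Å, which is 0.11 Å too short, and on Mn6-H6 at the transition state the forecaster said 1.73 Å, which is 0.02 Å too long. Then the contacts around the oxygen. O3···H7 is 1.78 Å at the transition state, and N7-H7 is 1.03 Å in the transition state. O3-C5 is 1.25 Å in the transition state. Last, the pincer donors on Mn6. Mn6-N7 is 2.14 Å at the saddle. Mn6-P8 is 2.26 Å in the transition structure, and Mn6-P1 is 2.25 Å at the saddle point. No bond lengths are given for the start and the end, as too few were checked. At the end H6 still bridges to Mn6, although the drawing gives no bond. H7 stays on N7, and at the end it holds O3 in an ion pair, and its own move was not followed. The earlier and later steps of the cycle were left out.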